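`Fc1cc(F)cc(C[N+:5]([B-:3](F)(F)[CH2:8][CH:1]=[CH2:7])=[CH2:9])c1`

A: Take the ring of six atoms: B3, C8, C1, C7, C9 and N5. The step as drawn is `Fc1cc(F)cc(C[N+:5]([B-:3](F)(F)[CH2:8][CH:1]=[CH2:7])=[CH2:9])c1>>Fc1cc(F)cc(C[N:5]([B:3](F)F)[CH2:9][CH2:7][CH:1]=[CH2:8])c1`.

B: What can we read off the two sides?

A: The step drawn here, read from left to right, is a transfer of the allyl group from boron to the imine carbon within the adduct of an allylborane with an imine, over a ring of six, giving an aminoborane.

B: Which bonds are involved?

A: On the left, N5 carries a formal plus charge, B3 carries a formal minus charge, and the two atoms are bonded. On the right, both formal charges are gone. C7-C9 forms and C8-B3 breaks. C1-C8 rises to a double bond, while C7-C1 drops to a single bond. N5-C9 drops to a single bond too. At the saddle point, the calculation finds a chair: the six atoms lie roughly as in the chair form of cyclohexane.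

B: So how high is that saddle point? Does one number answer this, and which kind of energy should it be?

A: We begin with a convention: what follows is electronic energy at ωB97M-V/def2-TZVP on geometries from B3LYP-D3(BJ)/def2-SVP in the gas phase, with each barrier counted from the reactant at its lowest located minimum, wherever nothing else is named. The calculation gives a barrier that comes to 7.6 kcal/mol in electronic energy above the reactant at its lowest located minimum at ωB97M-V/def2-TZVP//B3LYP-D3(BJ)/def2-SVP in the gas phase.

B: What happens to that figure once vibrations enter?

A: Zero-point energy is the vibrational energy that every molecule retains even at absolute zero. That term brings a barrier that comes to 7.9 kcal/mol in electronic energy with zero-point energy above the reactant at its lowest located minimum at ωB97M-V/def2-TZVP//B3LYP-D3(BJ)/def2-SVP in the gas phase. At B3LYP-D3(BJ)/def2-SVP in the gas phase, electronic energy with zero-point energy in place of electronic energy moves the barrier, counted from the reactant at its lowest located minimum, by 0.3 kcal/mol: the two values count as about the same.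

B: And enthalpy?

A: Enthalpy gives a barrier that comes to 7.2 kcal/mol in enthalpy above the reactant at its lowest located minimum at ωB97M-V/def2-TZVP//B3LYP-D3(BJ)/def2-SVP in the gas phase. At B3LYP-D3(BJ)/def2-SVP in the gas phase, enthalpy in place of electronic energy moves the barrier, counted from the reactant at its lowest located minimum, by 0.4 kcal/mol: the two values count as about the same.

B: And the next term? How do its variants stand?

A: The harmonic treatment yields a barrier that comes to 8.7 kcal/mol in free energy (harmonic, 1 atm) above the reactant at its lowest located minimum at ωB97M-V/def2-TZVP//B3LYP-D3(BJ)/def2-SVP in the gas phase. At B3LYP-D3(BJ)/def2-SVP in the gas phase, free energy (harmonic, 1 atm) in place of electronic energy raises the barrier, counted from the reactant at its lowest located minimum, by 1.1 kcal/mol. With the low modes after Grimme, we have a barrier that comes to 8.7 kcal/mol in free energy (low modes after Grimme, 1 atm) above the reactant at its lowest located minimum at ωB97M-V/def2-TZVP//B3LYP-D3(BJ)/def2-SVP in the gas phase.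

B: What about the standard state?

A: The harmonic treatment then yields a barrier that comes to 8.7 kcal/mol in free energy (harmonic, 1 M) above the reactant at its lowest located minimum at ωB97M-V/def2-TZVP//B3LYP-D3(BJ)/def2-SVP in the gas phase. With the low modes after Grimme, the calculation has a barrier that comes to 8.7 kcal/mol in free energy (low modes after Grimme, 1 M) above the reactant at its lowest located minimum at ωB97M-V/def2-TZVP//B3LYP-D3(BJ)/def2-SVP in the gas phase.

B: Does the count have another starting point, the minimum at the reactant end of the path?

A: There the calculation places a barrier that comes to 7.6 kcal/mol in electronic energy above the minimum at the reactant end of the path at ωB97M-V/def2-TZVP//B3LYP-D3(BJ)/def2-SVP in the gas phase.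

B: Where does the step lead?

A: The step shows a reaction energy that comes to -25.1 kcal/mol in electronic energy between the minima at the two ends of the path at B3LYP-D3(BJ)/def2-SVP in the gas phase. It also shows a reaction energy that comes to -26.7 kcal/mol in electronic energy between the minima at the two ends of the path at ωB97M-V/def2-TZVP//B3LYP-D3(BJ)/def2-SVP in the gas phase.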